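`C[C:2]1=[C:5](c2ccccc2)[C@@H:4]2CC[C@H:6]1[C:3]2=[O:1]>>C[C:2]1=[CH:6]CC[CH:4]=[C:5]1c1ccccc1.[C-:3]#[O+:1]`

`C[C:2]1=[C:5](C(=O)C(F)(F)F)[C@@H:4]2CC[C@H:6]1[C:3]2=[O:1]>>C[C:2]1=[CH:6]CC[CH:4]=[C:5]1C(=O)C(F)(F)F.[C-:3]#[O+:1]`

As drawn, from left to right, either reaction is a cheletropic loss of carbon monoxide from a cyclic ketone to a diene.

Common to the phenyl member and the trifluoroacetyl member is the bicyclic frame of the ketone. The ketone carbon C3, doubly bonded to O1, forms a one-atom bridge between the ring-junction carbons C4 and C6. These two carbons are also linked by a saturated bridge of two methylene groups and by an unsaturated bridge of two carbons, C5 and C2, which share a double bond. C5 is bonded to C4, and C2, which carries a methyl group, is bonded to C6.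

In both reactions two bonds break, C4-C3 and C6-C3, and C3 departs with O1 as carbon monoxide. C3-O1 is drawn double in the ketone and triple in carbon monoxide. No bond forms between atoms that were apart in the reactant. In the ring that stays behind, C5-C2 drops to a single bond, C4-C5 rises to a double bond, and C2-C6 rises to a double bond. The organic product is a six-membered ring diene that keeps the methyl group and the varied group.

The one change from member to member is the group on C5: a phenyl ring in the phenyl member, and a trifluoroacetyl group, attached through its carbonyl carbon, in the trifluoroacetyl member. C5 is bonded to C4, an end of a breaking bond, and no bond of C5 itself breaks.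

Every barrier below is an electronic energy at B3LYP-D3(BJ)/def2-SVP; at 1.0 kcal/mol or less a gap counts as too close to call; the two barriers have the same kind of zero: the reactant at its lowest located minimum; the energies in both media rest on the geometries optimised in the gas phase.

In the gas phase, the phenyl member has a barrier of 36.6 kcal/mol and the trifluoroacetyl member one of 35.6 kcal/mol: 1.0 kcal/mol apart, and so too close to call.

In a conductor-like polarizable continuum model of toluene the barrier is 37.8 kcal/mol for the phenyl member and 36.5 kcal/mol for the trifluoroacetyl member; between the two lies a gap of 1.3 kcal/mol, the trifluoroacetyl member being the lower.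

The barriers move by +1.2 kcal/mol for the phenyl member and by +0.9 kcal/mol for the trifluoroacetyl member between the gas phase and the conductor-like model of toluene; the gap, the trifluoroacetyl member's barrier less the phenyl member's, goes from -1.0 kcal/mol to -1.3 kcal/mol: a move of 0.3 kcal/mol.

Among 320 counted pairs that 264 reactions of the class form, 1.1 kcal/mol is the median size of a barrier's move and 0.1 kcal/mol that of a gap's; eight of ten gaps move by 0.3 kcal/mol or less; among the 131 pairs with a called gap in the gas phase the order is the same in the conductor-like model of toluene for 122, the other way round for none and too close to call for 9; this pair is one of those counted.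

If a further pair of this class is in question, the gap in the gas phase stands for the gap in the conductor-like model of toluene, give or take 0.3 kcal/mol in eight cases of ten; against a gap's 0.1 kcal/mol, a barrier's own median move is 1.1 kcal/mol: twice as much or more; these numbers leave aside how near the continuum model comes to the truth.

Here the gap moves by 0.3 kcal/mol, which is within the allowance of 0.3 kcal/mol; in the gas phase the two are too close to call; in the conductor-like model of toluene the trifluoroacetyl member has the lower barrier.

How often such an estimate holds was counted on some computed cases of the class; for further cases it may hold less often.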